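`F[C:6]F.CC[C:9](C)=[CH2:2]`

Two bonds have to be made, C6-C2 and C6-C9, and none has to be broken outright in `F[C:6]F.CC[C:9](C)=[CH2:2]>>CC[C@@:9]1(C)[C:6](F)(F)[CH2:2]1`. As drawn, from left to right, this step is an addition of a singlet carbene to an alkene (cyclopropanation). On the left stand two molecules. One is difluorocarbene, `F[C:6]F`, a single carbon, C6, carrying two fluorines and nothing else. The other is the alkene `CC[C:9](C)=[CH2:2]`, whose double bond joins C2 and C9. C2 is a methylene end with two hydrogens, and C9 carries a methyl group and an ethyl group. On the right stands one molecule, `CC[C@@:9]1(C)[C:6](F)(F)[CH2:2]1`, a cyclopropane, its three-membered ring built of carbon alone. C2-C9 drops to a single bond. C6 now carries its two fluorines and is bonded to both C2 and C9. C9 is drawn as a stereocentre in the product, with its methyl and ethyl groups, C2 and C6 as four different partners. The two levels differ in how the energy is computed, not in the structures: the geometries are those of B3LYP-D3(BJ)/def2-SVP; the comparison is of electronic energies in the gas phase; by reaction energy is meant the difference between the separate, relaxed molecules of the two sides. This step's reaction energy is -52.5 kcal/mol at B3LYP/def2-SVP and -56.0 kcal/mol at B3LYP-D3(BJ)/def2-SVP; the shift is -3.5 kcal/mol. Over 134 counted steps of this class, the shift has its median at -4.2 kcal/mol; -7.1 kcal/mol to -3.4 kcal/mol holds eight of ten; this step, one of those counted, lies inside that span. For a further step in this class, the reaction energy at B3LYP-D3(BJ)/def2-SVP is estimated as the one at B3LYP/def2-SVP less 4.2 kcal/mol, usually to within 2.9 kcal/mol, that span's farthest reach from its median; the margin is on the shift between the two levels alone, not on how accurate either level is. On this step: -52.5 kcal/mol less 4.2 kcal/mol gives -56.7 kcal/mol; at B3LYP-D3(BJ)/def2-SVP the calculation gives -56.0 kcal/mol, a gap of 0.7 kcal/mol, inside the margin.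

How often such an estimate holds was counted on some computed cases of the class; for further cases it may hold less often.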